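Student: In `O=C(O)ONO`, how does the molecule fall apart into `O=C(O)O` and `N=O`, and how high is the climb?

Let us begin with what the drawing shows. With labels the reactant is `O=[C:3](O)[O:9][NH:6][OH:4]`. C3 is a carboxyl carbon: it bears a carbonyl oxygen, a hydroxyl group and the oxygen O9. O9 is joined to N6, which carries one hydrogen, and N6 is joined to O4, which carries a hydrogen of its own. The chain therefore runs C3, O9, N6, O4. In the products O4 sits on C3, and N6 keeps O9 alone. From that we can list the changes: C3-O4 forms, C3-O9 breaks, N6-O4 breaks, and N6-O9 rises to a double bond. The four reacting atoms make a ring of four atoms at the transition state.

What would one expect from the structures alone? A forecaster reasoned that the lone pairs on O4 would attack the carboxyl carbon. It reasoned that the new bond to carbon should therefore begin to form ahead of the loss of the nitrogen-oxygen bond. The forecaster pictured addition and then fragmentation, so that the path would run in two stages across a single transition state. For the height, the forecaster thought that the small ring would raise the barrier, while the weak nitrogen-oxygen single bonds would temper it. The forecaster judged that the transition state should lie midway between reactant and product.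

Now we walk along the path. Two conventions come ahead of the numbers. For the energies, barriers are counted from the minimum at the reactant end of the path; unless something else is named they are given in electronic energy, in the gas phase, at B3LYP-D3(BJ)/def2-SVP. For the bonds, bond orders are Wiberg bond orders in the IAO basis.

Look at the ring of reacting atoms near the middle of the path, where all three bonds are in motion: at 51% of the stretch of the path in which the bonds change the electronic energy at B3LYP-D3(BJ)/def2-SVP in the gas phase is 53.5 kcal/mol above the minimum at the reactant end of the path, with C3-O4 at 1.87 Å (bond order 0.34), C3-O9 at 1.83 Å (0.43), N6-O4 at 1.68 Å (0.73). A little beyond this point stands the top, and the transition state lies at 57% of the stretch of the path in which the bonds change. On the position of that top, the blind forecast that the transition state would be central holds: judged by how far the bond changes have come, the transition state is central.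

How high is it? At the level of the geometry the calculation finds a barrier in electronic energy above the minimum at the reactant end of the path at B3LYP-D3(BJ)/def2-SVP in the gas phase that comes to 55.0 kcal/mol. A second level on the same geometry has a barrier in electronic energy above the minimum at the reactant end of the path at ωB97M-V/def2-TZVP//B3LYP-D3(BJ)/def2-SVP in the gas phase that comes to 58.9 kcal/mol. The blind forecast of 35.0 kcal/mol for the barrier in electronic energy above the minimum at the reactant end of the path at B3LYP-D3(BJ)/def2-SVP in the gas phase came out 20.0 kcal/mol too low.

Next comes the question of how the three bonds stand relative to one another at the top. For the two bonds to carbon, at the transition state, C3-O9 is further along than C3-O4. For the two bonds that involve O4, at the transition state, C3-O4 and N6-O4 are about equally far along. Regarding the sequence along the whole path, the blind forecast that C3-O4 would change before N6-O4 along the path stays open: the calculation does not settle it. As to the shape of the path, the forecast that the path would run in two stages does not hold: along the path the bonds change in one stage.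

Finally, look at the product end, and ask where O4 now sits and what remains between the two fragments: at 96% of the stretch of the path in which the bonds change the electronic energy at B3LYP-D3(BJ)/def2-SVP in the gas phase is 21.5 kcal/mol above the minimum at the reactant end of the path, with C3-O4 at 1.45 Å (bond order 0.91), C3-O9 at 2.24 Å (0.04), N6-O4 at 2.08 Å (0.11).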